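The question is by what path the acetyl group of `C[C:5](=O)[O:9]/[C:1](C)=[CH:4]\[C:2](=[O:7])c1cccnc1` passes from O9 to O7 to give `CC(=O)/C=C(\OC(C)=O)c1cccnc1`, and how high the barrier on that path is.

Two bonds have to be made or broken, both at C5: O7-C5 forms and O9-C5 breaks. The whole labelled change is `C[C:5](=O)[O:9]/[C:1](C)=[CH:4]\[C:2](c1cccnc1)=[O:7]>>C[C:5](=O)[O:7]/[C:2](c1cccnc1)=[CH:4]\[C:1](C)=[O:9]`. C5 is the carbonyl carbon of the acetyl group. It keeps its methyl group and its own carbonyl oxygen in the same step, so the acetyl group moves as a unit.

In the reactant, O9 links C5 to C1. C1 also bears a methyl group and is double-bonded to C4. C4 carries one hydrogen and is joined to C2, and C2 bears the pyridine ring and the carbonyl oxygen O7. Moving the acetyl group therefore means rewriting the chain between the two oxygens. C2-C4 rises to a double bond, C4-C1 drops to a single bond, C1-O9 rises to a double bond and O7-C2 drops to a single bond. Read along that chain, the carbonyl group at C2 and the carbon-carbon double bond at C1 trade places. In the product, O9 is the ketone oxygen on C1 and O7 is the ester oxygen on C2. The pyridine ring and both methyl groups stay on the atoms that bore them in the reactant, and the two structures are isomers.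

Several things are open. How high is the crest of the path? Where along the path does the transition state lie? Does the path pass through an intermediate on the way? And do O9-C5 and O7-C5 change together or one after the other?

For the energies, what follows is electronic energy at B3LYP-D3(BJ)/def2-SVP in the gas phase wherever nothing else is named, with each barrier counted from the minimum at the reactant end of the path. For the bonds, by bond order is meant the Wiberg bond order in the IAO basis, by charge the IAO charge.

The atom to watch on the way up is C5, and the two distances to read are those to O9 and to O7. At 51% of the stretch of the path in which the bonds change the electronic energy at B3LYP-D3(BJ)/def2-SVP in the gas phase is 11.9 kcal/mol above the minimum at the reactant end of the path, with O7-C5 at 1.78 Å (bond order 0.42), O9-C5 at 1.71 Å (0.51).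

From here the eye moves to the crest itself. The crest of the path is a 12.1 kcal/mol barrier in electronic energy above the minimum at the reactant end of the path at B3LYP-D3(BJ)/def2-SVP in the gas phase, set beside a 13.8 kcal/mol barrier in electronic energy above the minimum at the reactant end of the path at ωB97M-V/def2-TZVP//B3LYP-D3(BJ)/def2-SVP in the gas phase. As for its place, the transition state comes at 54% of the stretch of the path in which the bonds change. Judged by how far the bond changes have come, the transition state is central.

Beyond the crest the same two distances at C5 are the ones to read again, now on the way toward the product. At 74% of the stretch of the path in which the bonds change the electronic energy at B3LYP-D3(BJ)/def2-SVP in the gas phase is 7.4 kcal/mol above the minimum at the reactant end of the path, with O7-C5 at 1.50 Å (bond order 0.78), O9-C5 at 2.04 Å (0.18).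

That leaves the question of sequence at C5. The path has a single stage, and along the path O9-C5 and O7-C5 change together.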